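`C#[C:9][CH2:3][N:4](N=C)[CH3:6]`

Three groups sit on N4 of the reactant `C#[C:9][CH2:3][N:4]([CH3:6])N=C`: a propargyl group attached through C3, a methyl group attached through C6, and the nitrogen of a methylene imine unit; the reaction as drawn is `C#[C:9][CH2:3][N:4](N=C)[CH3:6]>>C=N[N+:4](=[CH2:6])[CH2-:3].C#[CH:9]`. This step is classed by the bonds that change in it: a carbon-hydrogen bond forms, a carbon-carbon bond breaks, a carbon-hydrogen bond breaks and a carbon-nitrogen single bond becomes a double bond; the other members are steps that start from one molecule, taken from two public data sets and computed anew, that share this pattern. Membership goes by the changing bonds and by which of them share an atom, not by what else the molecule bears; the largest member has 10 non-hydrogen atoms. The reactant is a hydrazone of formaldehyde, an open chain with no formal charge. C3 is a methylene carbon that joins N4 to the alkyne carbon C9. C9 bears no hydrogen and is triply bonded to a terminal carbon that carries one hydrogen. C6 is the methyl carbon and carries three hydrogens, one of which is H6. N4 bears no hydrogen and has three single bonds in the reactant. In the same step C3-C9 breaks, C6-H6 breaks and C9-H6 forms. At the saddle point C3, N4, C6, H6 and C9 form a ring of five atoms. One product is ethyne, `C#[CH:9]`, a separate molecule in which C9 bears the former H6. The other product is `C=N[N+:4](=[CH2:6])[CH2-:3]`. What is new in it is the double bond between C6 and N4, a formal positive charge on N4, and a formal negative charge on C3, which is now a methylene end. The two barriers told here count from the minimum at the reactant end of the path; in this class one molecule passes through the saddle point; all at B3LYP-D3(BJ)/def2-SVP, geometries and harmonic frequencies too, as an ideal gas at 298.15 K and 1 atm. To reach a free energy of activation the electronic barrier is corrected for zero-point energy, for thermal enthalpy and, through minus the temperature times its change, for entropy. The electronic barrier of this step, 71.2 kcal/mol, becomes 67.2 kcal/mol in free energy: the correction amounts to -4.0 kcal/mol. One molecule keeps its translation and nearly all its rotation: the entropy term alone comes to -0.2 kcal/mol. Over 69 counted steps of the class: a median correction of -6.3 kcal/mol, -7.3 kcal/mol to -4.1 kcal/mol for four in five; this step's correction lies over that range. On a further step of the class take 6.3 kcal/mol off the electronic barrier and keep a margin of 2.2 kcal/mol: that held in at least four of five counted steps. The rule's answer for this step is 64.9 kcal/mol, the calculated barrier 67.2 kcal/mol; they part by 2.3 kcal/mol: outside the margin.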